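`c1ccc([C@@H:8]2[CH:9]=[CH:1][CH:3]=[CH:5]2)cc1>>c1ccc([C:8]2=[CH:9][CH:1]=[CH:3][CH2:5]2)cc1`

`COC(=O)[C@H:8]1[CH:9]=[CH:1][CH:3]=[CH:5]1>>COC(=O)[C:8]1=[CH:9][CH:1]=[CH:3][CH2:5]1`

The two reactions drawn here belong to one class: read from left to right, each is a [1,5]-sigmatropic hydrogen shift.

Both reactions start from a cyclopentadiene: a five-membered carbon ring with two double bonds and one saturated ring carbon, which bears a hydrogen and a substituent. In the phenyl member and in the methoxycarbonyl member alike, that saturated carbon is C8, bonded to C9 and C5, and the ring runs on from C9 through C1 and C3 to C5. The hydrogen that takes part is H8. The H8-C5 bond forms and the H8-C8 bond breaks. Around the ring, C8-C9 rises to a double bond, C1-C3 rises to a double bond, C9-C1 drops to a single bond and C3-C5 drops to a single bond. One group separates the two members, and it sits on C8, the very atom whose bond to H8 breaks: the phenyl member carries a phenyl ring there, and the methoxycarbonyl member carries a methyl ester joined through its carbonyl carbon. The products are cyclopentadienes as well, with C8 now a doubly bonded ring carbon that still holds the group, and C5, next to it, a methylene carbon that holds H8.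

No lower barrier is named where the two lie within 1.0 kcal/mol; the zero of both barriers is the reactant at its lowest located minimum; one set of geometries, from B3LYP-D3(BJ)/def2-SVP, serves both levels; every barrier below is an electronic energy in the gas phase.

For the phenyl member the barrier at B3LYP/def2-SVP is 22.1 kcal/mol, for the methoxycarbonyl member it is 20.6 kcal/mol; the methoxycarbonyl member's is the lower by 1.5 kcal/mol.

At B3LYP-D3(BJ)/def2-SVP the calculation gives 23.0 kcal/mol for the phenyl member and 21.2 kcal/mol for the methoxycarbonyl member: the methoxycarbonyl member has the lower one, by 1.8 kcal/mol.

Going from B3LYP/def2-SVP to B3LYP-D3(BJ)/def2-SVP, the barrier of the phenyl member moves by +0.9 kcal/mol, that of the methoxycarbonyl member by +0.6 kcal/mol; with its sign, as the methoxycarbonyl member's barrier less the phenyl member's, the gap reads -1.5 kcal/mol and then -1.8 kcal/mol: a move of 0.3 kcal/mol.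

For the 146 pairs counted in this class, which 105 reactions make up, 1.9 kcal/mol is the median size of a barrier's move and 0.4 kcal/mol that of a gap's; eight of ten gaps move by 0.8 kcal/mol or less; the order that is called at B3LYP/def2-SVP, in 59 pairs, stands at B3LYP-D3(BJ)/def2-SVP in 51, is turned round in none and is too close to call in 8; this pair is among those counted.

For a further pair of this class, the gap at B3LYP/def2-SVP stands for the gap at B3LYP-D3(BJ)/def2-SVP, give or take 0.8 kcal/mol in eight cases of ten; a single barrier is another matter: its median move, 1.9 kcal/mol, is at least twice the gap's, 0.4 kcal/mol; the 0.8 kcal/mol comes from the spread of the gaps' moves and holds nothing of the error of either level.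

This pair's own move of the gap, 0.3 kcal/mol, lies within the 0.8 kcal/mol of eight in ten; the methoxycarbonyl member has the lower barrier at B3LYP/def2-SVP and at B3LYP-D3(BJ)/def2-SVP alike: the order holds.

How often such an estimate holds was counted on some computed cases of the class; for further cases it may hold less often.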